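What happens along the path when this azide meets this alkyne?

Let us begin at the reactant end of the path, where the two molecules are separate and every bond is as drawn on the left. The reaction as drawn is `CC(C)(C)[N:9]=[N+:3]=[N-:2].C[C:6]#[CH:8]>>CC(C)(C)[n:9]1[n:3][n:2][c:6](C)[cH:8]1`. As drawn, from left to right, this step is a 1,3-dipolar cycloaddition of an azide to an alkyne.

Start with the left-hand side. The azide is a chain of three nitrogen atoms: N9 carries the tertiary butyl group and is bonded to N3, and N3 is bonded to the terminal N2. N3 bears a formal plus charge and N2 a formal minus charge. The alkyne has a triple bond between C6 and C8; C6 carries the methyl group and C8 carries the hydrogen.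

Now the right-hand side. Walk round the ring and you meet N9, N3, N2, C6 and C8, and then N9 again, so the ring has five atoms. The tertiary butyl group stays on N9, the methyl group stays on C6, and C8 keeps its hydrogen. Compare the two sides and you can read off what has to be made. N2, the open end of the azide, is now bonded to C6, and N9 is now bonded to C8. Two bonds form, then: N9-C8 and N2-C6. The azide and the alkyne are joined through both of them, so one molecule stands on the right. N9-N3, N3-N2 and C8-C6 remain, now as ring bonds.

Two conventions for what comes next: the level is B3LYP-D3(BJ)/def2-SVP in the gas phase, the energies are given in electronic energy and a barrier is counted from the complex of the two partners, unless something else is named. For the bonds, the bond orders are of Wiberg's kind, in the IAO basis.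

Keep your eye on the two pairs of atoms that are to bond, N9 with C8 and N2 with C6. 3% into the stretch of the path in which the bonds change, the electronic energy at B3LYP-D3(BJ)/def2-SVP in the gas phase stands at 13.4 kcal/mol above the complex of the two partners; N9-C8 is 2.43 Å long (bond order 0.08), N2-C6 is 2.52 Å long (0.07).

Where does the transition state lie? The transition state is reached at 30% of the stretch of the path in which the bonds change.

How high does it stand? The calculation gives a barrier of 20.0 kcal/mol at B3LYP-D3(BJ)/def2-SVP in the gas phase, in electronic energy, above the complex of the two partners. Beside that stands a barrier of 24.2 kcal/mol at ωB97M-V/def2-TZVP//B3LYP-D3(BJ)/def2-SVP in the gas phase, in electronic energy, above the complex of the two partners.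

And how far have N9-C8 and N2-C6 come there, in bond order? The two forming bonds have made 22% of their change in bond order at the transition state, on average: by that measure (under 40% early, over 60% late) it is early; where it lies on the way, in per cent of the stretch, is another measure. Along the path the bonds change in one stage.

Turn again to N9-C8 and N2-C6. 75% into the stretch of the path in which the bonds change, the electronic energy at B3LYP-D3(BJ)/def2-SVP in the gas phase stands at 20.0 kcal/mol below the complex of the two partners; N9-C8 is 1.73 Å long (bond order 0.91), N2-C6 is 1.59 Å long (1.00). From the point at 75% of that stretch the energy has 48.3 kcal/mol yet to fall to the minimum at the product end of the path. The step as drawn has a reaction energy of -68.3 kcal/mol at B3LYP-D3(BJ)/def2-SVP in the gas phase, in electronic energy, between the minima at the two ends of the path.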